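What do the drawn structures alone tell? In `CO[C@H:9]([CH:7]=[CH2:5])[O:1][C:3]#[N:2]` the carbon C9 bears a methoxy group, a vinyl group made of C7 and C5, and the cyanate oxygen O1, which is joined to C3 of the cyano group. C5 is a terminal methylene end. On the way to `CO/[CH:9]=[CH:7]/[CH2:5][N:2]=[C:3]=[O:1]` the bond N2-C5 forms and O1-C9 breaks. C9-C7 and O1-C3 rise to double bonds, C7-C5 drops to a single bond, C3-N2 drops from a triple to a double bond, and the cyanate group becomes an isocyanate bound through N2. The reacting atoms form a ring of six atoms at the saddle point.

How high should the climb be? The forecaster reasoned that shifts of this kind are intrinsically easy, with the oxygen a good leaving partner and the nitrogen lone pair well placed to bond. It reasoned that the methoxy group on C9 should steady a positive charge growing there, so the barrier was expected below that of the parent without it. The unsubstituted C5 was expected to add no penalty. For the reaction energy the forecaster argued that the isocyanate should be considerably more stable than the cyanate, and that the new double bond next to the methoxy oxygen should help as well.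

Before any energy can be quoted, its terms have to be known: unless something else is named, an energy here is an electronic energy at ωB97M-V/def2-TZVP on geometries from B3LYP-D3(BJ)/def2-SVP in the gas phase, and a barrier is counted from the reactant at its lowest located minimum. For the climb over the saddle point the calculation finds a barrier of 12.1 kcal/mol in electronic energy above the reactant at its lowest located minimum at ωB97M-V/def2-TZVP//B3LYP-D3(BJ)/def2-SVP in the gas phase. The blind forecast of 19.0 kcal/mol for the barrier in electronic energy above the reactant at its lowest located minimum at ωB97M-V/def2-TZVP//B3LYP-D3(BJ)/def2-SVP in the gas phase came out 6.9 kcal/mol too high. What lies on the far side? The product side comes with a reaction energy of -23.2 kcal/mol in electronic energy between the separate, relaxed molecules of the two sides at ωB97M-V/def2-TZVP//B3LYP-D3(BJ)/def2-SVP in the gas phase. On that energy, the blind forecast of -25.0 kcal/mol for the reaction energy in electronic energy between the separate, relaxed molecules of the two sides at ωB97M-V/def2-TZVP//B3LYP-D3(BJ)/def2-SVP in the gas phase came out 1.8 kcal/mol too low, which counts as a hit.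

From where is the climb counted? A second starting point is the end of the path itself, and from it the saddle point stands at a barrier of 12.1 kcal/mol in electronic energy above the minimum at the reactant end of the path at ωB97M-V/def2-TZVP//B3LYP-D3(BJ)/def2-SVP in the gas phase.

What does the choice of level do to the same geometries? Keeping the structures of the saddle point and of the minima on both sides as B3LYP-D3(BJ)/def2-SVP gave them, the barrier in electronic energy above the reactant at its lowest located minimum in the gas phase is 7.5 kcal/mol at B3LYP-D3(BJ)/def2-SVP, 5.4 kcal/mol at B3LYP-D3(BJ)/def2-TZVP, 13.5 kcal/mol at M06-2X/6-311+G(d,p), 10.6 kcal/mol at ωB97X-D/6-311+G(d,p) and 12.1 kcal/mol at ωB97M-V/def2-TZVP. Each shift can be stated against the level of the geometry: set against B3LYP-D3(BJ)/def2-SVP, B3LYP-D3(BJ)/def2-TZVP//B3LYP-D3(BJ)/def2-SVP lowers the barrier, counted from the reactant at its lowest located minimum, by 2.1 kcal/mol, both in electronic energy in the gas phase. Next, set against B3LYP-D3(BJ)/def2-SVP, M06-2X/6-311+G(d,p)//B3LYP-D3(BJ)/def2-SVP raises the barrier, counted from the reactant at its lowest located minimum, by 6.0 kcal/mol, both in electronic energy in the gas phase. Finally, set against B3LYP-D3(BJ)/def2-SVP, ωB97X-D/6-311+G(d,p)//B3LYP-D3(BJ)/def2-SVP raises the barrier, counted from the reactant at its lowest located minimum, by 3.1 kcal/mol, both in electronic energy in the gas phase.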